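What sits on the atoms that will react? The step as drawn is `C[C@H:8]1[C:2](=[O:6])[CH2:7][CH:9]=[C:1]1c1ccccc1>>C/[CH:8]=[C:1](\c1ccccc1)[CH:9]=[CH2:7].[C-:2]#[O+:6]`. The reactant is a five-membered ring ketone. Its carbonyl carbon C2, double-bonded to O6, lies between C8, which bears a methyl group, and the methylene carbon C7. C1 bears a phenyl group, is bonded to C8, and has a ring double bond to C9, which is joined to C7.

Which bonds must change? C8-C2 breaks, and C7-C2 breaks. C2 departs with O6 as carbon monoxide. C8-C1 rises to a double bond. C9-C7 rises to a double bond. C1-C9 drops to a single bond. The step drawn here, read from left to right, is a cheletropic loss of carbon monoxide from a cyclic ketone to a diene.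

What would one predict from this alone? The forecaster reasoned that two carbon-carbon sigma bonds have to break at once, and that the new pi bonds and the triple bond of carbon monoxide would repay this only in part. It expected the methyl and phenyl groups to trim the barrier. The forecaster argued that conjugation of the phenyl ring with the new diene would lower the product energy. In electronic energy, the products should still lie above the reactant.

Before any number is trusted, what exactly is being counted? By convention here, barriers are counted from the reactant at its lowest located minimum; unless something else is named they are given in electronic energy, in the gas phase, at ωB97M-V/def2-TZVP//B3LYP-D3(BJ)/def2-SVP. How high is the climb on those terms? The step has a barrier of 55.8 kcal/mol in electronic energy above the reactant at its lowest located minimum at ωB97M-V/def2-TZVP//B3LYP-D3(BJ)/def2-SVP in the gas phase. The blind forecast of 46.0 kcal/mol for the barrier in electronic energy above the reactant at its lowest located minimum at ωB97M-V/def2-TZVP//B3LYP-D3(BJ)/def2-SVP in the gas phase came out 9.8 kcal/mol too low.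

Does the choice of starting point alter this figure? The minimum at the reactant end of the path is a starting point of its own, and from it the step has a barrier of 55.8 kcal/mol in electronic energy above the minimum at the reactant end of the path at ωB97M-V/def2-TZVP//B3LYP-D3(BJ)/def2-SVP in the gas phase.

What happens when the method is changed and the geometries stay? Keeping the structures of the saddle point and of the minima on both sides as B3LYP-D3(BJ)/def2-SVP gave them, the barrier in electronic energy above the reactant at its lowest located minimum in the gas phase is 53.7 kcal/mol at B3LYP-D3(BJ)/def2-SVP, 49.8 kcal/mol at B3LYP-D3(BJ)/def2-TZVP, 55.3 kcal/mol at M06-2X/6-31G(d), 58.2 kcal/mol at ωB97X-D/6-311+G(d,p) and 55.8 kcal/mol at ωB97M-V/def2-TZVP. Which way does each change move the number, one at a time? In electronic energy in the gas phase, the change from B3LYP-D3(BJ)/def2-SVP to B3LYP-D3(BJ)/def2-TZVP//B3LYP-D3(BJ)/def2-SVP lowers the barrier, counted from the reactant at its lowest located minimum, by 3.9 kcal/mol. With the second functional, in electronic energy in the gas phase, the change from B3LYP-D3(BJ)/def2-SVP to M06-2X/6-31G(d)//B3LYP-D3(BJ)/def2-SVP raises the barrier, counted from the reactant at its lowest located minimum, by 1.6 kcal/mol. The third comparison remains: in electronic energy in the gas phase, the change from B3LYP-D3(BJ)/def2-SVP to ωB97X-D/6-311+G(d,p)//B3LYP-D3(BJ)/def2-SVP raises the barrier, counted from the reactant at its lowest located minimum, by 4.5 kcal/mol.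

And what of the medium? For the polar solvent, going from the gas phase to a conductor-like polarizable continuum model of acetonitrile at B3LYP-D3(BJ)/def2-SVP, in electronic energy, raises the barrier, counted from the reactant at its lowest located minimum, by 2.2 kcal/mol. The second model of that solvent gives its own figure: going from the gas phase to the SMD (solvation model based on density) continuum model of acetonitrile at B3LYP-D3(BJ)/def2-SVP, in electronic energy, raises the barrier, counted from the reactant at its lowest located minimum, by 3.5 kcal/mol. Toluene needs the same check: going from the gas phase to a conductor-like polarizable continuum model of toluene at B3LYP-D3(BJ)/def2-SVP, in electronic energy, raises the barrier, counted from the reactant at its lowest located minimum, by 1.2 kcal/mol. Its second model completes the set: going from the gas phase to the SMD (solvation model based on density) continuum model of toluene at B3LYP-D3(BJ)/def2-SVP, in electronic energy, raises the barrier, counted from the reactant at its lowest located minimum, by 2.6 kcal/mol.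

Where does the step lead? The path has a 29.8 kcal/mol reaction energy in electronic energy between the minima at the two ends of the path at B3LYP-D3(BJ)/def2-SVP in the gas phase. Its two ends also show a 25.5 kcal/mol reaction energy in electronic energy between the minima at the two ends of the path at ωB97M-V/def2-TZVP//B3LYP-D3(BJ)/def2-SVP in the gas phase. The separated species have a 25.4 kcal/mol reaction energy in electronic energy between the separate, relaxed molecules of the two sides at ωB97M-V/def2-TZVP//B3LYP-D3(BJ)/def2-SVP in the gas phase. The blind forecast of 8.0 kcal/mol for the reaction energy in electronic energy between the separate, relaxed molecules of the two sides at ωB97M-V/def2-TZVP//B3LYP-D3(BJ)/def2-SVP in the gas phase came out 17.4 kcal/mol too low.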